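Which bonds change in `C/[N+:7]([CH2-:9])=[CH:6]/C#N.FC(F)(F)[C:4]#[CH:3]>>C[N:7]1[CH2:9][CH:3]=[C:4](C(F)(F)F)[C@@H:6]1C#N`, and how high is the barrier for that change?

Take the bonds to be made: C6-C4 forms and C9-C3 forms. Nothing has to break outright: every atom of both reactants stands in the product, and no two atoms joined in a reactant are parted in it. What changes beyond the new bonds is bond order. C4-C3 is a triple bond in the alkyne, and it drops to a double bond in the product, while C6-N7 drops from a double bond to a single bond.

Now read the partners. In `[CH2-:9]/[N+:7](C)=[CH:6]\C#N`, N7 carries the formal positive charge and is bonded to three carbons: the methyl carbon, C9 and C6. C9 is a methylene end with the formal negative charge. C6 bears one hydrogen and the cyano group, and a double bond joins it to N7 as drawn. The chain C9, N7, C6 therefore has a carbon end on each side of the nitrogen.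

The alkyne `[CH:3]#[C:4]C(F)(F)F` has two carbons to offer as well: C3 carries the terminal hydrogen, and C4 carries the trifluoromethyl group. Pair the ends as drawn: C9 meets C3, and C6 meets C4. The carbon bearing the cyano group thus ends up bonded to the carbon bearing the trifluoromethyl group.

Count round the new ring in `C[N:7]1[CH2:9][CH:3]=[C:4](C(F)(F)F)[C@@H:6]1C#N`: N7, C9, C3, C4, C6 and back to N7, five atoms. The double bond of this ring stands between C3 and C4. N7 carries no formal charge in the product, and C6 is a stereocentre with the cyano group and one hydrogen on it. C6-C4 and C9-C3 form in the same step.

Energies are electronic, at B3LYP-D3(BJ)/def2-SVP; the barrier is counted from the complex of the two partners; each number in a solvent rests on single points at the gas-phase geometries and is set against the gas phase; 0.5 kcal/mol or less counts as about the same. For the closing of C6-C4 and C9-C3, the calculation finds a barrier of 3.2 kcal/mol in the gas phase. The conductor-like model raises the barrier by 0.4 kcal/mol in acetonitrile and raises it by 0.1 kcal/mol in toluene: both count as about the same as in the gas phase. SMD raises the barrier by 0.2 kcal/mol in acetonitrile and raises it by 0.1 kcal/mol in toluene: both count as about the same as in the gas phase. Which of the two continuum models is used, the conductor-like one or SMD, moves the barrier by no more than 0.5 kcal/mol for either solvent. The charges are IAO charges. The labelled atoms are N7, the nitrogen bearing the methyl group, its methylene carbon C9, the cyano-bearing carbon C6, and the alkyne carbons C3 and C4; C6-C4 and C9-C3 form at them, C4-C3 drops to a double bond, and C6-N7 drops to a single bond. Signs aside, the labelled atoms bear about as much charge at the transition state as at the reactant end of the path. Take 100 steps computed alike whose labelled atoms bear about as much charge, signs aside, at the transition state: acetonitrile in the conductor-like model lowers the barrier in 51 of them, leaves it about the same in 33 and raises it in 16; this step is among the 33 with about the same barrier; in SMD acetonitrile leaves this step's barrier about the same.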